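Study notes on one step, for later use: `COC(=O)C[C:7]#[N+:5][S-:6].C[C:1]#[C:3]C(F)F>>COC(=O)C[c:7]1[n:5][s:6][c:1](C)[c:3]1C(F)F`.

On seeing these structures, the forecaster reasoned that no bond in them would break outright, so the barrier would come from bending both linear units toward the ring. The step drawn here, read from left to right, is a 1,3-dipolar cycloaddition of a nitrile sulfide to an alkyne. Partner A is `COC(=O)C[C:7]#[N+:5][S-:6]`, which bears N5, S6 and C7, and partner B is `C[C:1]#[C:3]C(F)F`, which bears C1 and C3.

Reading the drawing: in partner A, C7 carries a methylene that leads to the methyl ester, C7 is triply bonded to N5, and N5 holds S6, with the formal plus on N5 and the formal minus on S6. In partner B, the triple bond joins C1, which bears a methyl group, to C3, which bears the difluoromethyl group. Two bonds form, C7-C3 and S6-C1. The product has a five-membered ring with one nitrogen, one sulfur and three carbons. The ester group and its methylene stay outside that ring, as do the methyl and difluoromethyl groups.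

The forecaster judged partner A a reactive dipole. It thought that the difluoromethyl group would activate partner B only modestly, and that the ester, one methylene away, would matter little. It reasoned that forming the ring would supply a strong drive. It expected a moderate barrier above the weakly bound complex.

The forecaster reasoned that the large size and long bonds of sulfur would make S6-C1 the longer contact at the transition state. It expected C7-C3 to be the tighter of the two. It also expected an early transition state, since both partners should still be nearly linear and the forming bonds should stand well beyond their final lengths.

Now the calculation. The ground rules for the energies: barriers are counted from the complex of the two partners; unless something else is named they are given in electronic energy, in the gas phase, at M06-2X/def2-TZVP//B3LYP-D3(BJ)/def2-SVP. In the calculation, the barrier in electronic energy above the complex of the two partners in the gas phase, always with the saddle point and the minima on both sides as optimised at B3LYP-D3(BJ)/def2-SVP, comes to 14.5 kcal/mol at B3LYP-D3(BJ)/def2-SVP, 17.0 kcal/mol at M06-2X/6-311+G(d,p), 16.6 kcal/mol at ωB97M-V/def2-TZVP, 18.0 kcal/mol at ωB97X-D/6-311+G(d,p) and 17.6 kcal/mol at M06-2X/def2-TZVP. The blind forecast of 21.0 kcal/mol for the barrier in electronic energy above the complex of the two partners at M06-2X/def2-TZVP//B3LYP-D3(BJ)/def2-SVP in the gas phase lies 3.4 kcal/mol over the calculated value.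

On the shape of the profile, the path runs in one stage. Across the whole step the computed figure is a -76.7 kcal/mol reaction energy in electronic energy between the minima at the two ends of the path at M06-2X/def2-TZVP//B3LYP-D3(BJ)/def2-SVP in the gas phase. A solvent check is worth keeping in these notes. Going from the gas phase to the SMD (solvation model based on density) continuum model of toluene at B3LYP-D3(BJ)/def2-SVP, in electronic energy, raises the barrier, counted from the complex of the two partners, by 1.1 kcal/mol. Going from the gas phase to the SMD (solvation model based on density) continuum model of acetonitrile at B3LYP-D3(BJ)/def2-SVP, in electronic energy, raises the barrier, counted from the complex of the two partners, by 1.9 kcal/mol.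

Next, the frontier orbitals of the separate molecules. Partner A has the HOMO of partner A at -5.8 eV at B3LYP-D3(BJ)/def2-SVP and the LUMO of partner A at -0.5 eV at B3LYP-D3(BJ)/def2-SVP. Partner B has the HOMO of partner B at -7.8 eV at B3LYP-D3(BJ)/def2-SVP and the LUMO of partner B at 0.2 eV at B3LYP-D3(BJ)/def2-SVP. The gap from the HOMO of partner B to the LUMO of partner A at B3LYP-D3(BJ)/def2-SVP, 7.3 eV, is larger than the gap from the HOMO of partner A to the LUMO of partner B at B3LYP-D3(BJ)/def2-SVP, 6.0 eV.

The yardstick for the new bonds is the finished ring, with C7-C3 measuring 1.44 Å at the product end of the path and S6-C1 measuring 1.73 Å. The saddle point itself has C7-C3 measuring 2.38 Å at the transition state. The forecast of 2.28 Å for C7-C3 is 0.10 Å shorter than the calculated value and counts as a hit. On the sulfur side, the optimised structure has S6-C1 measuring 2.73 Å. The forecast of 2.55 Å for S6-C1 is 0.18 Å shorter than the calculated value.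

On to the bonding: the bond orders are of Wiberg's kind, in the IAO basis and the charges are IAO charges, at B3LYP-D3(BJ)/def2-SVP. The two forming bonds stand at a bond order of 0.20 for C7-C3 at the transition state and a bond order of 0.22 for S6-C1. The old multiple bonds stand at a bond order of 2.24 for C7-N5 and a bond order of 2.53 for C3-C1. S6 starts with a charge of -0.12 e on S6 at the reactant end of the path and reaches a charge of 0.02 e on S6 at the transition state. C7 carries a charge of 0.13 e on C7 at the reactant end of the path and then a charge of 0.13 e on C7 at the transition state.

How far along is the saddle point? C7-C3 has covered 17% of the way to its product bond order, and S6-C1 has covered 18% of the way to its product bond order. S6-C1 and C7-C3 are about equally far along at the transition state. The two forming bonds have made 18% of their change in bond order on average at the transition state, with a synchronicity of 0.95 at the transition state. The blind forecast that the transition state would be early holds: the transition state is early.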